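A: Here is the structure: `c1c[c:4]([c:8]([cH:2]c1CN1CCC(CC1)C)-[c:7]1[c:10]([O:9]C)ccc[cH:5]1)[O:1]C`. Start at the methyl group on the piperidine ring, on the carbon across from the nitrogen.

B: From that nitrogen a methylene bridge leads out to a benzene ring. Walking round this ring from the bridge carbon, we meet C2 and then C8, and C8 is bonded to C7 of a second benzene ring.

A: That bond, C7-C8, is the moving part, and the piperidine end simply rides along. No bond forms or breaks: this is a biaryl-type turn through the plane.

B: Where do our geometries and energies come from?

A: The source of geometries and energies is OrbMol v2 (a neural network potential).

B: Which groups flank the axis on each ring?

A: Next to the axis, C10 bears a methoxy group, C5 bears a hydrogen, C4 bears a methoxy group and C2 bears a hydrogen.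

B: And which atoms meet on this path as the rings go through the plane?

A: In the flat form C10 lines up with C2, and C5 with C4.

B: How far does the axis turn, and does the bond itself change along the way?

A: The twist about C7-C8 runs from about 55° through 1° in the transition state to about 60°. The torsion angle C10-C7-C8-C4 is 179° in the transition structure. C7-C8 is 1.49 Å at the start, 1.51 Å in the transition state and 1.49 Å at the end. The angle C7-C8-C2 runs from 120° at the start to 121° at the saddle point and to 120° at the end.

B: How near do the atoms on the two edges come as they pass each other?

A: Where C10 passes C2, O9···H2 closes to 1.91 Å in the transition state. Where C5 passes C4, the nearest approach is H5···O1 at 1.93 Å.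

B: What stands behind the energies?

A: The potential mimics ωB97M-V in def2-TZVPD.

B: Then read them off for me, from the zero upward.

A: The measure is gas-phase electronic energy, from the starting form, unless said otherwise. The passage takes a climb of 11.2 kcal/mol in electronic energy to the saddle point, and it carries a free energy barrier of 11.7 kcal/mol at 298 K (low modes after Grimme). The path was followed from a single starting conformer.

B: Where does the molecule finish once it has come down the far side?

A: The step ends 1.5 kcal/mol above its start in electronic energy. That leaves a barrier of 9.7 kcal/mol in electronic energy for the way back. The free energy of the step at 298 K comes to 0.8 kcal/mol.

B: And the other passage, with the second ring turned the opposite way round?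

A: The passage with C10 facing C4 was not computed.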